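`C[N:8]=[N+:6]=[N-:7].C[C:4]#[C:2]c1ccoc1`

The ring of five atoms in which the bonds change at the saddle point runs N8, N6, N7, C4, C2, and the reaction on my page is `C[N:8]=[N+:6]=[N-:7].C[C:4]#[C:2]c1ccoc1>>C[n:8]1[n:6][n:7][c:4](C)[c:2]1-c1ccoc1`. As drawn, from left to right, this step is a 1,3-dipolar cycloaddition of an azide to an alkyne.

Start with what the drawing gives. `C[N:8]=[N+:6]=[N-:7]` carries a methyl group on N8, and `C[C:4]#[C:2]c1ccoc1` has a methyl group on C4 and the furan ring on C2. Two bonds form, N8-C2 and N7-C4. Nothing leaves, so every atom of both starting materials ends up in `C[c:4]1[n:7][n:6][n:8](C)[c:2]1-c1ccoc1`. In that product the methyl group on N8 stands next to the carbon that bears the furan ring. C2-C4 is drawn as a triple bond in the alkyne and becomes part of the new five-membered ring.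

A chemist planning this coupling has three questions. How high is the barrier? What is the energy difference between the two sides? How far do those numbers differ from one level of theory to the next?

The saddle point and the minima on both sides were optimised at B3LYP-D3(BJ)/def2-SVP, and each other level here is a single point on those geometries. The level is B3LYP-D3(BJ)/def2-SVP in the gas phase, the energies are given in electronic energy and a barrier is counted from the separated molecules, unless something else is named. The calculation starts from a 15.3 kcal/mol barrier at B3LYP-D3(BJ)/def2-SVP in the gas phase, in electronic energy, above the separated molecules.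

Changing only the basis set, the same geometries give a 14.2 kcal/mol barrier at B3LYP-D3(BJ)/6-31G(d)//B3LYP-D3(BJ)/def2-SVP in the gas phase, in electronic energy, above the separated molecules. A further basis set on that functional brings a 19.0 kcal/mol barrier at B3LYP-D3(BJ)/def2-TZVP//B3LYP-D3(BJ)/def2-SVP in the gas phase, in electronic energy, above the separated molecules. Turning to a new functional, we have a 19.1 kcal/mol barrier at M06-2X/6-31G(d)//B3LYP-D3(BJ)/def2-SVP in the gas phase, in electronic energy, above the separated molecules. Its partner with a new basis set gives a 20.5 kcal/mol barrier at M06-2X/6-311+G(d,p)//B3LYP-D3(BJ)/def2-SVP in the gas phase, in electronic energy, above the separated molecules. The remaining functional comes with a 19.3 kcal/mol barrier at ωB97X-D/def2-SVP//B3LYP-D3(BJ)/def2-SVP in the gas phase, in electronic energy, above the separated molecules.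

Now the two ends of the step, taken in the same sequence. The optimised structures themselves give a -72.6 kcal/mol reaction energy at B3LYP-D3(BJ)/def2-SVP in the gas phase, in electronic energy, between the separate, relaxed molecules of the two sides. The first of the other levels brings a -73.7 kcal/mol reaction energy at B3LYP-D3(BJ)/6-31G(d)//B3LYP-D3(BJ)/def2-SVP in the gas phase, in electronic energy, between the separate, relaxed molecules of the two sides. Next stands a -64.8 kcal/mol reaction energy at B3LYP-D3(BJ)/def2-TZVP//B3LYP-D3(BJ)/def2-SVP in the gas phase, in electronic energy, between the separate, relaxed molecules of the two sides. The following pair opens with a -77.9 kcal/mol reaction energy at M06-2X/6-31G(d)//B3LYP-D3(BJ)/def2-SVP in the gas phase, in electronic energy, between the separate, relaxed molecules of the two sides. Its second member is a -72.8 kcal/mol reaction energy at M06-2X/6-311+G(d,p)//B3LYP-D3(BJ)/def2-SVP in the gas phase, in electronic energy, between the separate, relaxed molecules of the two sides. The sequence closes on a -79.5 kcal/mol reaction energy at ωB97X-D/def2-SVP//B3LYP-D3(BJ)/def2-SVP in the gas phase, in electronic energy, between the separate, relaxed molecules of the two sides.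

How far does each barrier stand from the one at the level of the geometry? Taking the single points in the same sequence, with B3LYP-D3(BJ)/def2-SVP as the reference, B3LYP-D3(BJ)/6-31G(d)//B3LYP-D3(BJ)/def2-SVP gives a barrier, counted from the separated molecules, that is 1.1 kcal/mol lower, in electronic energy in the gas phase. Next, with B3LYP-D3(BJ)/def2-SVP as the reference, B3LYP-D3(BJ)/def2-TZVP//B3LYP-D3(BJ)/def2-SVP gives a barrier, counted from the separated molecules, that is 3.7 kcal/mol higher, in electronic energy in the gas phase. For the following pair, with B3LYP-D3(BJ)/def2-SVP as the reference, M06-2X/6-31G(d)//B3LYP-D3(BJ)/def2-SVP gives a barrier, counted from the separated molecules, that is 3.8 kcal/mol higher, in electronic energy in the gas phase. Its second member reads differently: with B3LYP-D3(BJ)/def2-SVP as the reference, M06-2X/6-311+G(d,p)//B3LYP-D3(BJ)/def2-SVP gives a barrier, counted from the separated molecules, that is 5.2 kcal/mol higher, in electronic energy in the gas phase. Finally, with B3LYP-D3(BJ)/def2-SVP as the reference, ωB97X-D/def2-SVP//B3LYP-D3(BJ)/def2-SVP gives a barrier, counted from the separated molecules, that is 4.0 kcal/mol higher, in electronic energy in the gas phase.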